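`FC(F)(F)[C:9]#[N+:8][O-:2].C[C:6](C)=[N:4]C1CC1`

I start with the ring in which the bonds change. It has five atoms: C9, N8, O2, C6 and N4. I want it drawn before I go on, and I take the trifluoromethyl member: `FC(F)(F)[C:9]#[N+:8][O-:2].C[C:6](C)=[N:4]C1CC1>>C[C:6]1(C)[O:2][N:8]=[C:9](C(F)(F)F)[N:4]1C1CC1`.

I read the left side. C9, N8 and O2 form a chain in `[O-:2][N+:8]#[C:9]C(F)(F)F`, with a formal plus on N8 and a formal minus on O2. C6 and N4 belong to `C[C:6](C)=[N:4]C1CC1`, joined by a double bond. C6 carries two methyl groups. The nitrogen carries a ring of three carbons.

Now the right side, `C[C:6]1(C)[O:2][N:8]=[C:9](C(F)(F)F)[N:4]1C1CC1`. C9-N4 forms. O2-C6 forms. Each new bond joins an atom of one molecule to an atom of the other, and the two of them close the ring. N4-C6 drops to a single bond. C9-N8 is drawn triple on the left and double on the right. The formal charges are gone. I check the neighbours once more. O2 is bonded to N8 and C6. N4 is bonded to C9 and C6, and it keeps its ring of three carbons. C6 now has four single bonds. C9 keeps its group. That settles the drawing.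

The other three members draw the same two new bonds in the same ring of five. The second molecule is the same in each of them. So what differs? One position: the group on C9. I write out the other three starting molecules: `[O-][N+]#CCl` for the chloro member, `C=CC#[N+][O-]` for the vinyl member, `CC#[N+][O-]` for the methyl member.

Where does that group stand? It is bonded to C9 itself, one bond outside the ring of five. O2 is two bonds away from C9, through N8. C6 and N4 come from the other molecule, and nothing on them varies.

I sort the members by the atom bonded to C9. In the trifluoromethyl and methyl members it is a carbon with four single bonds. In the vinyl member it is a carbon of a double bond, and that double bond stands unchanged in the product, `C=C[C:9]1=[N:8][O:2][C:6](C)(C)[N:4]1C1CC1`. In the chloro member it is a chlorine atom, which stays on C9 in `CC1(C)ON=C(Cl)N1C1CC1`. The methyl product, `CC1=NOC(C)(C)N1C1CC1`, completes the set. Three kinds of neighbour, then, on one ring atom.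

Two things are open. How high is each climb? What else changes from member to member along with it? I take them in that order.

I need the convention before any energy. Unless something else is named, an energy here is an electronic energy at ωB97M-V/def2-TZVP on geometries from B3LYP-D3(BJ)/def2-SVP in the gas phase and a barrier is counted from the separated molecules.

Now the climb. The calculation ranks the four in rising order of the barrier in electronic energy above the separated molecules at ωB97M-V/def2-TZVP//B3LYP-D3(BJ)/def2-SVP in the gas phase: the chloro member, 6.3 kcal/mol, and the trifluoromethyl member, 6.7 kcal/mol, about the same; the vinyl member, 9.0 kcal/mol; the methyl member, 10.5 kcal/mol. Across the series I note a range of 4.2 kcal/mol between the lowest and the highest value of the barrier in electronic energy above the separated molecules at ωB97M-V/def2-TZVP//B3LYP-D3(BJ)/def2-SVP in the gas phase in the series.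

Next, one other quantity at a time. I begin with the energy of the whole reaction. The calculation arranges the four in rising order of the reaction energy in electronic energy between the separate, relaxed molecules of the two sides at ωB97M-V/def2-TZVP//B3LYP-D3(BJ)/def2-SVP in the gas phase: the chloro member, -57.8 kcal/mol; the trifluoromethyl member, -52.9 kcal/mol; the methyl member, -47.7 kcal/mol; the vinyl member, -45.9 kcal/mol.

Does the reaction energy go along with the barrier here?

Among the four members, in four of the five pairs that differ in both, the lower barrier in electronic energy above the separated molecules at ωB97M-V/def2-TZVP//B3LYP-D3(BJ)/def2-SVP in the gas phase goes with the lower reaction energy between the separate, relaxed molecules of the two sides, in the other one with the higher.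

Next I go to the geometry of the saddle point. I pick one distance. O2-C6 is the new bond that leaves C9 out. The optimised structures line up in rising order of the length of O2-C6 at the transition state: the methyl member, 2.44 Å; the vinyl member, 2.62 Å; the chloro member, 2.68 Å; the trifluoromethyl member, 2.94 Å.

And the O2-C6 distance at the transition state, how does it go with the barrier?

Among the four members, in every pair that differs in both, the lower barrier in electronic energy above the separated molecules at ωB97M-V/def2-TZVP//B3LYP-D3(BJ)/def2-SVP in the gas phase goes with the longer O2-C6 distance at the transition state.

Next come the bond orders. By bond order is meant the Wiberg bond order in the IAO basis, at B3LYP-D3(BJ)/def2-SVP.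

Which of the two new bonds has come further? I go through the members one at a time. I begin with the trifluoromethyl compound. In the calculation, C9-N4 has made 30% of its change in bond order at the transition state of the trifluoromethyl member, and O2-C6 has made 7% of its change in bond order. C9-N4 is further along than O2-C6 at the transition state of the trifluoromethyl member. On average the two forming bonds stand at 19% of their change in bond order at the transition state of the trifluoromethyl member.

The vinyl member comes next. Its optimised saddle point has it that C9-N4 has made 30% of its change in bond order at the transition state of the vinyl member, and O2-C6 has made 12% of its change in bond order. C9-N4 is further along than O2-C6 at the transition state of the vinyl member.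

I turn to the methyl member. Here C9-N4 has made 29% of its change in bond order at the transition state of the methyl member, and O2-C6 has made 17% of its change in bond order.

Then the chloro member. Here C9-N4 has made 25% of its change in bond order at the transition state of the chloro member, and O2-C6 has made 10% of its change in bond order.

One question on the two bonds remains: how evenly do they change? The calculation orders the four in rising order of the synchronicity at the transition state: the trifluoromethyl member, 0.39; the vinyl member, 0.56, and the chloro member, 0.58, about the same; the methyl member, 0.72.

And where on the path does the saddle point lie? The transition state is early in all four members.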